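Begin with the groups on the reacting atoms. In `CO/[CH:1]=[CH:5]/[CH:3]=[CH2:4].O=[N+]([O-])[CH:9]=[CH2:2]>>CO[C@@H:1]1[CH:5]=[CH:3][CH2:4][CH2:2][C@@H:9]1[N+](=O)[O-]`, a methoxy group sits on C1, at one end of a chain of four carbons that runs C1, C5, C3, C4. C4 is an unsubstituted methylene end. In the other molecule a nitro group sits on C9, and C2 is its unsubstituted methylene end. To fix the names, partner A is `[CH2:4]=[CH:3]/[CH:5]=[CH:1]/OC`, which bears C1, C3, C4 and C5, and partner B is `[CH2:2]=[CH:9][N+](=O)[O-]`, which bears C2 and C9.

Which bonds have to change? C4-C2 forms and C1-C9 forms, so a ring of six atoms closes. C3-C5 rises to a double bond. C4-C3 drops to a single bond, C5-C1 drops to a single bond, and C2-C9 drops to a single bond. The path treated is the endo one.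

Which of the two new bonds would one expect to be further on at the saddle point? The forecaster reasoned that the methoxy group should push electron density toward the far end of the four-carbon chain. It reasoned that the nitro group should make the unsubstituted carbon of the other molecule the reactive one. The two unsubstituted ends were therefore expected to pair up readily, while the bond between the two substituted carbons should stay long. The forecaster thought that oxygen could support positive character on its carbon and that the nitro group could support negative character on its own.

How long are the two forming bonds at the saddle point? The calculation gives 2.03 Å for C4-C2 and 2.68 Å for C1-C9 at the transition state. On the closer contact, the forecast of 2.02 Å for C4-C2 came out 0.01 Å too short, which counts as a hit. On the other contact, the forecast of 2.72 Å for C1-C9 came out 0.04 Å too long, which counts as a hit.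

How far has each bond come? For what follows, the charges are IAO charges and the bond orders are of Wiberg's kind, in the IAO basis, at B3LYP-D3(BJ)/def2-SVP. The calculation finds that C4-C2 stands at 47% of its change in bond order at the transition state, and that C1-C9 stands at 14% of its change in bond order. As for the sequence, along the path C4-C2 changes before C1-C9. On the comparison of the two, the blind forecast that C4-C2 would be further along than C1-C9 at the transition state holds: C4-C2 is further along than C1-C9 at the transition state.

Which molecule gives electrons? The calculation finds that partner A has given up 0.27 e of charge at the transition state.

How high is the barrier? The forecaster expected the polar pairing to keep the electronic cost small. It reasoned that bringing two separate molecules into one should add an entropy penalty in free energy. For the energies, the level is ωB97M-V/def2-TZVP//B3LYP-D3(BJ)/def2-SVP in the gas phase and the energies are given in free energy (low modes after Grimme, 1 M), unless something else is named; a barrier is counted from the separated molecules. The calculation gives a barrier of 26.0 kcal/mol in free energy (low modes after Grimme, 1 M) above the separated molecules at ωB97M-V/def2-TZVP//B3LYP-D3(BJ)/def2-SVP in the gas phase. On this height, the blind forecast of 22.5 kcal/mol for the barrier in free energy (low modes after Grimme, 1 M) above the separated molecules at ωB97M-V/def2-TZVP//B3LYP-D3(BJ)/def2-SVP in the gas phase came out 3.5 kcal/mol too low.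

Where does the step end? The calculation gives a reaction energy of -28.5 kcal/mol in free energy (low modes after Grimme, 1 M) between the separate, relaxed molecules of the two sides at ωB97M-V/def2-TZVP//B3LYP-D3(BJ)/def2-SVP in the gas phase.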